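The reacting atoms of this case can be read off the drawing: `Fc1ccccc1-[c:4]1nc[cH:5][n:9][n:3]1.C1CC1[C:6]#[CH:8]>>Fc1ccccc1-[c:4]1nc[cH:5][cH:8][c:6]1C1CC1.[N:9]#[N:3]`. In the triazine ring, C4 carries the fluorophenyl group and is bonded to N3, while C5 carries a hydrogen and is bonded to N9; N3 and N9 are bonded to each other. In the alkyne, C6 carries the cyclopropyl group and C8 carries a hydrogen. The drawing pairs C4 with C6 and C5 with C8: the bonds C4-C6 and C5-C8 form, C4-N3 and N9-C5 break, and N3 and N9 leave as dinitrogen.

As drawn, from left to right, this step is a Diels-Alder reaction of a triazine or pyridazine with an alkyne in which dinitrogen leaves in the same kinetic step. From the saddle point the path followed at this level leads down to the aromatic ring and dinitrogen and passes the bicyclic adduct's geometry without stopping at a minimum.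

How high does this saddle point lie, and what does the word barrier stand for once several kinds of energy and several levels are on the table? Energies are given in electronic energy at ωB97M-V/def2-TZVP//B3LYP-D3(BJ)/def2-SVP in the gas phase and a barrier is counted from the separated molecules, unless something else is named. On that footing the calculation finds a barrier that comes to 21.8 kcal/mol above the separated molecules, in electronic energy at ωB97M-V/def2-TZVP//B3LYP-D3(BJ)/def2-SVP in the gas phase.

What becomes of this number as the kind of energy changes? Zero-point energy is the next term in the sequence, and the saddle point then carries a barrier that comes to 22.6 kcal/mol above the separated molecules, in electronic energy with zero-point energy at ωB97M-V/def2-TZVP//B3LYP-D3(BJ)/def2-SVP in the gas phase. Enthalpy comes next, with a barrier that comes to 22.1 kcal/mol above the separated molecules, in enthalpy at ωB97M-V/def2-TZVP//B3LYP-D3(BJ)/def2-SVP in the gas phase. The free energy of activation is the free energy of the saddle point minus that of the separated molecules in a chosen standard state, the quantity that enters a rate expression. For this step the computed value is a barrier that comes to 36.8 kcal/mol above the separated molecules, in free energy (harmonic, 1 atm) at ωB97M-V/def2-TZVP//B3LYP-D3(BJ)/def2-SVP in the gas phase. The treatment of the low modes is a further choice, and it brings a barrier that comes to 37.0 kcal/mol above the separated molecules, in free energy (low modes after Grimme, 1 atm) at ωB97M-V/def2-TZVP//B3LYP-D3(BJ)/def2-SVP in the gas phase. The standard state is another choice. The harmonic treatment now has a barrier that comes to 34.9 kcal/mol above the separated molecules, in free energy (harmonic, 1 M) at ωB97M-V/def2-TZVP//B3LYP-D3(BJ)/def2-SVP in the gas phase. The low-mode treatment has a barrier that comes to 35.1 kcal/mol above the separated molecules, in free energy (low modes after Grimme, 1 M) at ωB97M-V/def2-TZVP//B3LYP-D3(BJ)/def2-SVP in the gas phase.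

What do other levels give for the same saddle point? One set of structures, the saddle point and the minima on both sides as optimised at B3LYP-D3(BJ)/def2-SVP, gives a barrier in electronic energy above the separated molecules in the gas phase of 16.5 kcal/mol at B3LYP-D3(BJ)/def2-SVP, 26.9 kcal/mol at B3LYP/6-31G(d), 20.4 kcal/mol at B3LYP-D3(BJ)/def2-TZVP, 13.8 kcal/mol at PBE0-D3(BJ)/def2-SVP and 21.8 kcal/mol at ωB97M-V/def2-TZVP. How far does each one stand from the level of the geometry? Taking one level at a time, going from B3LYP-D3(BJ)/def2-SVP to B3LYP/6-31G(d)//B3LYP-D3(BJ)/def2-SVP, in electronic energy in the gas phase, raises the barrier, counted from the separated molecules, by 10.4 kcal/mol. Next in order, going from B3LYP-D3(BJ)/def2-SVP to B3LYP-D3(BJ)/def2-TZVP//B3LYP-D3(BJ)/def2-SVP, in electronic energy in the gas phase, raises the barrier, counted from the separated molecules, by 3.9 kcal/mol. Third in order, going from B3LYP-D3(BJ)/def2-SVP to PBE0-D3(BJ)/def2-SVP//B3LYP-D3(BJ)/def2-SVP, in electronic energy in the gas phase, lowers the barrier, counted from the separated molecules, by 2.7 kcal/mol.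

Where does the step lead? The path has a reaction energy of -96.1 kcal/mol between the minima at the two ends of the path, in electronic energy at ωB97M-V/def2-TZVP//B3LYP-D3(BJ)/def2-SVP in the gas phase. The same path has a reaction energy of -92.5 kcal/mol between the minima at the two ends of the path, in electronic energy at B3LYP-D3(BJ)/def2-SVP in the gas phase.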